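Start with what sits where. In `COc1ccc([CH:5]=[N+:8]=[N-:7])cc1` the diazo carbon C5 carries a hydrogen and a para-methoxyphenyl ring, and N8 and N7 run on from it. In `[CH:2]#[C:4]CF` the inner alkyne carbon C4 carries the fluoromethyl group, and the end carbon C2 carries a hydrogen.

The reaction as drawn is `COc1ccc([CH:5]=[N+:8]=[N-:7])cc1.FC[C:4]#[CH:2]>>COc1ccc([C@H:5]2[N:8]=[N:7][CH:2]=[C:4]2CF)cc1`. C5-C4 forms, N7-C2 forms, C2-C4 drops to a double bond, and C5-N8 drops to a single bond. The product has a five-membered ring with two nitrogens in it, the aryl ring on C5 and the fluoromethyl group on C4. As drawn, from left to right, this step is a 1,3-dipolar cycloaddition of a diazo compound to an alkyne.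

The forecaster reasoned that the para-methoxyphenyl group should make the carbon end of the diazo unit strongly nucleophilic. It reasoned that the fluoromethyl group would help a little, but that the alkyne would stay a weak partner. The forecaster judged the barrier from that balance. The forecaster expected the step to run downhill, with two new sigma bonds replacing a triple bond and a diazo unit. It reasoned that the loss of conjugation between C5 and the aryl ring would hold the gain back.

Now for the height of the climb. Here the level is ωB97M-V/def2-TZVP//B3LYP-D3(BJ)/def2-SVP in the gas phase, energies are told in electronic energy and a barrier is measured from the separated molecules, save where something else is named. The calculation arrives at a 13.3 kcal/mol barrier in electronic energy above the separated molecules at ωB97M-V/def2-TZVP//B3LYP-D3(BJ)/def2-SVP in the gas phase. The blind forecast of 14.0 kcal/mol for the barrier in electronic energy above the separated molecules at ωB97M-V/def2-TZVP//B3LYP-D3(BJ)/def2-SVP in the gas phase turned out 0.7 kcal/mol too high, which counts as a hit.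

A second starting point is the complex of the two partners, the minimum at the reactant end of the path. The same saddle point then stands at an 18.8 kcal/mol barrier in electronic energy above the complex of the two partners at ωB97M-V/def2-TZVP//B3LYP-D3(BJ)/def2-SVP in the gas phase. Counted from the complex of the two partners the barrier in electronic energy at B3LYP-D3(BJ)/def2-SVP in the gas phase is 6.8 kcal/mol higher than counted from the separated molecules. The depth of the complex is no sharp number here: in a double-zeta basis close partners borrow each other's basis functions, and that lowers both the complex and the transition state by a few kcal/mol against the separated molecules.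

Now keep the structures and change the level. One set of structures, the saddle point and the minima on both sides as optimised at B3LYP-D3(BJ)/def2-SVP, gives a barrier in electronic energy above the separated molecules in the gas phase of 10.0 kcal/mol at B3LYP-D3(BJ)/def2-SVP, 15.4 kcal/mol at B3LYP/6-31G(d), 12.8 kcal/mol at M06-2X/6-311+G(d,p), 15.2 kcal/mol at M06-2X/def2-TZVP and 13.3 kcal/mol at ωB97M-V/def2-TZVP. Shift by shift, with B3LYP-D3(BJ)/def2-SVP as the reference, B3LYP/6-31G(d)//B3LYP-D3(BJ)/def2-SVP gives a barrier, counted from the separated molecules, that is 5.4 kcal/mol higher, in electronic energy in the gas phase. Next, with B3LYP-D3(BJ)/def2-SVP as the reference, M06-2X/6-311+G(d,p)//B3LYP-D3(BJ)/def2-SVP gives a barrier, counted from the separated molecules, that is 2.8 kcal/mol higher, in electronic energy in the gas phase. Then, with B3LYP-D3(BJ)/def2-SVP as the reference, M06-2X/def2-TZVP//B3LYP-D3(BJ)/def2-SVP gives a barrier, counted from the separated molecules, that is 5.2 kcal/mol higher, in electronic energy in the gas phase.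

That leaves where the step leads. The path closes with a reaction energy that comes to -50.3 kcal/mol in electronic energy between the minima at the two ends of the path at ωB97M-V/def2-TZVP//B3LYP-D3(BJ)/def2-SVP in the gas phase. The geometry's own level gives a reaction energy that comes to -45.6 kcal/mol in electronic energy between the minima at the two ends of the path at B3LYP-D3(BJ)/def2-SVP in the gas phase. The two sides as separate molecules give a reaction energy that comes to -55.8 kcal/mol in electronic energy between the separate, relaxed molecules of the two sides at ωB97M-V/def2-TZVP//B3LYP-D3(BJ)/def2-SVP in the gas phase. The blind forecast of -44.0 kcal/mol for the reaction energy in electronic energy between the separate, relaxed molecules of the two sides at ωB97M-V/def2-TZVP//B3LYP-D3(BJ)/def2-SVP in the gas phase turned out 11.8 kcal/mol too high.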